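`CC(=O)/[CH:1]=[N+:7](/C)[O-:5].CO[CH:6]=[CH2:3]`

Two bonds have to be made, C1-C6 and O5-C3, in this reaction: `CC(=O)/[CH:1]=[N+:7](/C)[O-:5].CO[CH:6]=[CH2:3]>>CO[C@H:6]1[C@H:1](C(C)=O)[N:7](C)[O:5][CH2:3]1`. The step drawn here, read from left to right, is a 1,3-dipolar cycloaddition of a nitrone to an alkene. What are you looking at on the left? The first molecule is the nitrone: C1 is double-bonded to N7, and you see a hydrogen and an acetyl group on C1. N7 carries a methyl group and the formal positive charge, and O5, single-bonded to N7, carries the formal negative charge. The second molecule is methyl vinyl ether, with C6 double-bonded to C3. Which end bears what? C6 bears the methoxy group and one hydrogen, and C3 is the methylene end. Now take the bonds in turn. C1-C6 forms and O5-C3 forms. C1-N7 drops to a single bond, and C6-C3 drops to a single bond. What is new in the product? You get a five-membered ring of O5, N7, C1, C6 and C3 with no formal charges, and C1 and C6 are stereocentres as drawn, C1 with its acetyl group and C6 with its methoxy group. And at the saddle point? There the reacting atoms form a ring of five atoms; the shape is endo, with methoxy as the reference group, and s-trans at the carbonyl group on C1. In this class two molecules meet at the saddle point; level, geometries and harmonic frequencies: B3LYP-D3(BJ)/def2-SVP; ideal gases, 298.15 K, 1 atm each; barriers count from the separated molecules. To reach a free energy of activation the electronic barrier is corrected for zero-point energy, for thermal enthalpy and, through minus the temperature times its change, for entropy. In free energy the barrier of this step reads 26.2 kcal/mol, in electronic energy 12.8 kcal/mol: they differ by the correction, +13.4 kcal/mol. Taken alone the entropy term amounts to +13.2 kcal/mol; joining two freely moving molecules into one unit at the saddle point trades translation and rotation for vibration. 318 steps of the class are counted: their median correction is +14.6 kcal/mol, and four of five run from +13.6 kcal/mol to +15.5 kcal/mol; this step's correction lies under that range. With only the electronic barrier of a further step in hand: add 14.6 kcal/mol, keep 1.0 kcal/mol as margin; at least four of five counted steps lay inside. Here: 12.8 kcal/mol plus 14.6 kcal/mol makes 27.4 kcal/mol, against 26.2 kcal/mol computed: 1.2 kcal/mol apart, outside the margin.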